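Which groups sit on or next to the reacting atoms? The step is drawn with those atoms labelled: `FC(F)[C:7]1=[C:4](c2ccccc2)[C@@H:3]2CC[C@H:6]1[C:2]2=[O:8]>>[O+:8]#[C-:2].FC(F)[C:7]1=[CH:6]CC[CH:3]=[C:4]1c1ccccc1`.

The step drawn here, read from left to right, is a cheletropic loss of carbon monoxide from a cyclic ketone to a diene.

What does the ketone carry around its carbonyl carbon? C2 is double-bonded to O8 and has C3 and C6 as its two neighbours, each of which bears one hydrogen. C3 is also bonded to C4, and C6 to C7. C4 and C7 share a carbon-carbon double bond. C4 bears a phenyl group and C7 a difluoromethyl group. Two methylene groups form a further link between C3 and C6. The reactant is therefore a bridged bicyclic ketone: a six-membered ring of C3, C4, C7, C6 and the two methylene carbons, spanned by C2 as a one-atom bridge.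

What stands on the product side? There are two molecules. One is carbon monoxide, which consists of C2 and O8 alone and is drawn with a negative formal charge on C2 and a positive one on O8. The other is a six-membered carbocycle with two carbon-carbon double bonds. C3 and C6 are the two ends of this diene, and C4 and C7 are its two inner carbons.

Which bonds change as drawn? Two bonds break, C3-C2 and C6-C2, and no two atoms that are apart in the reactant become bonded. C3-C4 rises to a double bond, and C7-C6 rises to a double bond. C4-C7 drops to a single bond. C2-O8 is double in the ketone and triple in carbon monoxide.

By reaction energy is meant the difference between the separate, relaxed molecules of the two sides; the geometries come from B3LYP-D3(BJ)/def2-SVP and stay the same at both levels; the energies are electronic, in the gas phase.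

This step's reaction energy is 14.2 kcal/mol at B3LYP-D3(BJ)/def2-SVP and 10.4 kcal/mol at ωB97M-V/def2-TZVP: the reaction energy shifts by -3.8 kcal/mol.

Among the 454 steps counted for this class, the shift has its median at -4.6 kcal/mol; -6.5 kcal/mol to -3.4 kcal/mol holds eight of ten; this step, one of those counted, lies inside that span.

Given a further step of the class, the class's rule gives its reaction energy at ωB97M-V/def2-TZVP as the one at B3LYP-D3(BJ)/def2-SVP less 4.6 kcal/mol, usually to within 1.9 kcal/mol, as far as that span reaches from the median; that margin is on the change of level alone.

On this step: 14.2 kcal/mol less 4.6 kcal/mol gives 9.6 kcal/mol, where ωB97M-V/def2-TZVP gives 10.4 kcal/mol; 0.8 kcal/mol apart, inside the margin.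

How often such an estimate holds was counted on some computed cases of the class; for further cases it may hold less often.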